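Start with the groups at the reacting atoms, read off the drawing: `COC(=O)c1ccc(/[N:6]=[C:5](\C)[N-:3][N+:7]#[C:9]C)cc1>>COC(=O)c1ccc(-[n:6]2[c:9](C)[n:7][n:3][c:5]2C)cc1`. N6 carries a benzene ring, and that ring has a methyl ester group at the position opposite N6. The two ring positions next to the carbon bound to N6 carry hydrogen. C5 carries a methyl group, is double-bonded to N6 and has N3 as its third neighbour. C9 also carries a methyl group and is triple-bonded to N7. N3 and N7 carry no substituent: each is bonded to the other and to one carbon of the chain. N3 bears the formal negative charge and N7 the formal positive charge, so the reactant is neutral overall. The reacting atoms form an open chain, N6, C5, N3, N7, C9, with the aryl group at the N6 end and a methyl group at the C9 end. None of these five atoms bears a hydrogen.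

The product is a neutral molecule with a five-membered ring of three nitrogens and two carbons. The benzene ring and its methyl ester group appear there unchanged.

As drawn, from left to right, this step is a ring closure of an N-imidoyl nitrile imine to a 4H-1,2,4-triazole.

Now the account of the bonds. C9-N6 forms, and this joins the two ends of the chain. That is the one new bond in the drawing, and no bond is drawn as broken. Going round the new ring gives N6, C9, N7, N3, C5 and back to N6. N3-C5 rises to a double bond. C5-N6 drops to a single bond. C9-N7 is drawn triple in the reactant and, writing the product ring with localised bonds, double in the product. N3 and N7 stay bonded to each other throughout. The formal charges on N3 and N7 are gone in the product.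

The substituents stay where they were. N6 keeps its aryl group and now has C5 and C9 as its two other neighbours. C5 and C9 each keep their methyl group, so both carbons of the product ring carry one, and these two carbons flank the aryl-bearing N6.

A bond's progress is the share made of its change in Wiberg bond order from end to end of the path; the energies, electronic, in the gas phase, at B3LYP-D3(BJ)/def2-SVP, count from the minimum at the reactant end of the path. This step's barrier is 5.3 kcal/mol and its reaction energy -49.7 kcal/mol. At the saddle point C9-N6 measures 2.46 Å (bond order 0.17). There the forming bond has come 11% of its way; in its class, 39 steps computed alike, the median is 11% and eight of ten lie between 10% and 12%: this step lies at that median. Halved at the median of their reaction energies, -50.8 kcal/mol, these steps show a median of 11% at the saddle points of the more downhill half and of 11% in the other half: within a point of each other: in this class the two halves do not part; this step is of the less downhill half. Three classes computed alike, in the order of their median reaction energies, each with that median and with the median of how far the bonds have come at its saddle points: this step's class, 39 steps: -50.8 kcal/mol, 11%; a transfer of two hydrogens from formic acid to an imine, drawn as one step, 109 steps: -19.2 kcal/mol, 49%; a four-centre elimination of a hydrogen halide, 60 steps: +14.1 kcal/mol, 50%. On a next step of this step's class allow for one point to either side of the class's median: eight of ten or more of its steps lie within that. With the geometries unchanged, a better level, ωB97M-V/def2-TZVP, gives this step a reaction energy of -57.1 kcal/mol. At ωB97M-V/def2-TZVP the median reaction energy for this step's class would be about -59 kcal/mol in place of -50.8 kcal/mol.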